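The bonds to be made and broken can be read off the labelled reaction `CC(C)(/C=C/C1[C@@H:9]([C@@H:7]2[C@@H](O2)[C@@H](C=1)O)[O:4][C:8](=[O:3])C)OC(=O)C>>[C:8](=[O:4])(C)[OH:3].C(=O)(C)OC(/C=C/C1=C[C@H]([C@@H]2O[C:7]2=[CH:9]1)O)(C)C`. O3-H7 forms, while O4-C9 and C7-H7 break. The reaction is a loss of acetic acid from an acetate. In the drawn product, C8-O3 becomes a single bond, C8-O4 turns into a double bond, and C9-C7 turns into a double bond.

What sits on the reacting atoms? In the reactant, O4 is the ester oxygen on C9, a carbon of the six-membered ring. C8 is the acetyl carbon and O3 is its carbonyl oxygen. H7 is bonded to C7, which neighbours C9 and belongs to the three-membered epoxide ring. The other neighbour of C9 is the ring carbon that bears the side chain. The ring hydroxyl and the second acetate, out on that side chain, carry no labels. In the product, C7 remains in the three-membered ring, and the six-membered ring holds two carbon-carbon double bonds.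

This leaves several questions open. How far has O4 separated from C9 in the transition structure? Where does H7 stand between C7 and O3? How large is the barrier?

The optimised reactant has an O4-C9 separation of 1.45 Å at the start of the path and C7-H7 at 1.09 Å at the reactant end of the path. The saddle point has O3-H7 of length 1.21 Å and O4-C9 at 2.22 Å and C7-H7 at 1.37 Å. The acid formed has O3-H7 measuring 0.97 Å at the path's end.

For how far each bond has changed, bond orders are Wiberg values, by GFN2-xTB. Around H7, the computation yields an O3-H7 bond order of 0.49 in the transition structure and a C7-H7 bond order of 0.35. The departing oxygen O4 shows an O4-C9 bond order of 0.17. Within the acetyl unit, C8 has a C8-O3 bond order of 1.32 and a C8-O4 bond order of 1.56. The ring bond between the two carbons that lose their substituents shows a C9-C7 bond order of 1.42.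

OrbMol v2 (a neural network potential) produced structures and energies. The potential was trained to match ωB97M-V with def2-TZVPD. Each electronic energy includes a correction from a small network trained on similar steps at the potential's target DFT level. Now the energies: barriers count from the reactant-side minimum, in gas-phase free energy (low modes treated after Grimme, at 298 K and 1 atm). For this step the computation gives a 68.7 kcal/mol barrier. The barrier rests on one starting conformer.

Where does the step end? The balance of the step is a 36.5 kcal/mol reaction energy from start to end of the path, where the products lie together as one complex. The drawing leaves out a hydrogen bond from a hydroxyl hydrogen to O3, present at the start. The correction enters the electronic energy only, and the thermal terms are the potential's own.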